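What happens to the bonds in `C[C:6]1=[CH:2][C@@H:7](OC(F)(F)F)[O:9]1>>C[C:6](/[CH:2]=[CH:7]\OC(F)(F)F)=[O:9]`, and what molecule stands on each side?

The step drawn here, read from left to right, is a four-electron ring opening of a 2H-oxete.

O9-C7 is the one bond that breaks, and the ring opens there. No pair of atoms that is unbonded on the left is bonded on the right. As drawn, O9-C6 rises to a double bond and C2-C7 rises to a double bond, while C6-C2 drops to a single bond.

Each side of the arrow is a single molecule. The reactant is a four-membered ring made of O9, C6, C2 and C7, with its carbon-carbon double bond between C6 and C2. The methyl group sits on C6. The trifluoromethoxy group sits on C7, the saturated ring carbon and the one stereocentre of the reactant.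

The product is an open chain: a methyl ketone with O9 as the carbonyl oxygen on C6, and an alkene between C2 and C7 that carries the trifluoromethoxy group at its C7 end. The stereocentre at C7 is gone. The new C2-C7 double bond is drawn cis, with C6 and the oxygen of the trifluoromethoxy group on the same side of it.

The class is one in which one molecule becomes another; a reaction energy here is the product side's energy less the reactant side's, taken between the reactant and the product, each at its lowest located minimum; the geometries, the harmonic frequencies and the energies all come from one level, B3LYP-D3(BJ)/def2-SVP in the gas phase; 298.15 K, every species an ideal gas at 1 atm. The correction of this step is -2.7 kcal/mol: its reaction energy is -24.3 kcal/mol in electronic energy and -27.0 kcal/mol in free energy. Over 14,077 computed steps of every class in which one molecule becomes another (up to 26 non-hydrogen atoms), the corrections centre on a median of 0.0 kcal/mol, with four in five between -1.7 kcal/mol and +2.8 kcal/mol; where no class is known, nothing is added to the electronic reaction energy; keep a margin of 2.8 kcal/mol. The 319 steps counted for this class have their median correction at -1.3 kcal/mol, and four in five of the corrections lie between -2.0 kcal/mol and -0.7 kcal/mol; this step's own correction lies under that range. With the class known, take 1.3 kcal/mol off a further step's electronic reaction energy to get the one in free energy, with a margin of 0.7 kcal/mol (how far that range reaches from its median); the two margins come from how far the corrections scatter; the error of the level itself is in neither. This step by the coarser rule: -24.3 kcal/mol unchanged, against -27.0 kcal/mol from the calculation, a gap of 2.7 kcal/mol, inside that rule's margin of 2.8 kcal/mol. With the class's median instead, -24.3 kcal/mol less 1.3 kcal/mol makes -25.6 kcal/mol, 1.4 kcal/mol away from the computed -27.0 kcal/mol, outside the class's margin of 0.7 kcal/mol; of the two the class's rule lands nearer.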